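`N#Cc1ccc([C@@:2]2(c3ccccc3)[CH2:6][C:5](=O)[O:7]2)cc1`

C2 carries a phenyl ring and a second phenyl ring bearing a cyano group, C6 beside it is a methylene, C5 is a carbonyl carbon, and O7 links C5 back to C2. The reactant holds a four-membered ring. We write the whole step on the board: `N#Cc1ccc([C@@:2]2(c3ccccc3)[CH2:6][C:5](=O)[O:7]2)cc1>>N#Cc1ccc([C:2](c2ccccc2)=[O:7])cc1.O=[C:5]=[CH2:6]`. Reading across, the C6-C2 bond breaks and the O7-C5 bond breaks, while C6-C5 rises to a double bond and C2-O7 rises to a double bond. The step drawn here, read from left to right, is a [2+2] cycloreversion of a beta-lactone to a ketene and a carbonyl compound.

Now we ask what one would expect from these structures alone. The forecaster pictured a stretching C2-C6 bond that would leave C2 with positive character spread over both aryl rings. It thought the cyano group would resist this slightly, while the phenyl ring would compensate. The forecaster reasoned that the two aryl rings would lower the barrier. The forecaster judged that opening the ring would bring relief but that two sigma bonds would be lost for two pi bonds. It argued that the conjugated diaryl ketone would be a good sink but that ketene would be a poor one. The forecaster concluded that the step should cost energy overall and that the barrier should stay above that cost.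

We want a number for the climb. What follows is electronic energy at ωB97M-V/def2-TZVP on geometries from B3LYP-D3(BJ)/def2-SVP in the gas phase wherever nothing else is named, with each barrier counted from the reactant at its lowest located minimum. The calculation gives a barrier in electronic energy above the reactant at its lowest located minimum at ωB97M-V/def2-TZVP//B3LYP-D3(BJ)/def2-SVP in the gas phase that comes to 51.6 kcal/mol. The blind forecast of 42.0 kcal/mol for the barrier in electronic energy above the reactant at its lowest located minimum at ωB97M-V/def2-TZVP//B3LYP-D3(BJ)/def2-SVP in the gas phase was 9.6 kcal/mol too low.

Let us move our zero to a second starting point, the minimum that the path itself reaches on the reactant side. There we read a barrier in electronic energy above the minimum at the reactant end of the path at ωB97M-V/def2-TZVP//B3LYP-D3(BJ)/def2-SVP in the gas phase that comes to 51.4 kcal/mol.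

Now we keep those same geometries and change the method. With the saddle point and the minima on both sides kept as optimised at B3LYP-D3(BJ)/def2-SVP, the barrier in electronic energy above the reactant at its lowest located minimum in the gas phase comes to 42.2 kcal/mol at B3LYP-D3(BJ)/def2-SVP, 42.9 kcal/mol at B3LYP/6-31G(d), 53.7 kcal/mol at ωB97X-D/def2-SVP and 51.6 kcal/mol at ωB97M-V/def2-TZVP. We take each shift against the method that made the geometries. In electronic energy in the gas phase, the change from B3LYP-D3(BJ)/def2-SVP to B3LYP/6-31G(d)//B3LYP-D3(BJ)/def2-SVP moves the barrier, counted from the reactant at its lowest located minimum, by 0.7 kcal/mol, which counts as about the same. In electronic energy in the gas phase, the change from B3LYP-D3(BJ)/def2-SVP to ωB97X-D/def2-SVP//B3LYP-D3(BJ)/def2-SVP raises the barrier, counted from the reactant at its lowest located minimum, by 11.5 kcal/mol.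

As a final variation we wrap a continuum around the molecules, beginning with the first medium. Going from the gas phase to a conductor-like polarizable continuum model of acetonitrile at B3LYP-D3(BJ)/def2-SVP, in electronic energy, moves the barrier, counted from the reactant at its lowest located minimum, by 0.1 kcal/mol, which counts as about the same; going from the gas phase to the SMD (solvation model based on density) continuum model of acetonitrile at B3LYP-D3(BJ)/def2-SVP, in electronic energy, moves the barrier, counted from the reactant at its lowest located minimum, by 0.9 kcal/mol, which counts as about the same. We turn to the second medium on our board. Going from the gas phase to a conductor-like polarizable continuum model of toluene at B3LYP-D3(BJ)/def2-SVP, in electronic energy, moves the barrier, counted from the reactant at its lowest located minimum, by 0.1 kcal/mol, which counts as about the same; going from the gas phase to the SMD (solvation model based on density) continuum model of toluene at B3LYP-D3(BJ)/def2-SVP, in electronic energy, moves the barrier, counted from the reactant at its lowest located minimum, by 0.6 kcal/mol, which counts as about the same.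

Where does the step lead us? We find a reaction energy in electronic energy between the minima at the two ends of the path at ωB97M-V/def2-TZVP//B3LYP-D3(BJ)/def2-SVP in the gas phase that comes to 21.5 kcal/mol. We also have a reaction energy in electronic energy between the minima at the two ends of the path at B3LYP-D3(BJ)/def2-SVP in the gas phase that comes to 18.3 kcal/mol. The products give a reaction energy in electronic energy between the separate, relaxed molecules of the two sides at ωB97M-V/def2-TZVP//B3LYP-D3(BJ)/def2-SVP in the gas phase that comes to 25.8 kcal/mol. The blind forecast of 14.0 kcal/mol for the reaction energy in electronic energy between the separate, relaxed molecules of the two sides at ωB97M-V/def2-TZVP//B3LYP-D3(BJ)/def2-SVP in the gas phase was 11.8 kcal/mol too low.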